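`Fc1ccccc1[C:9]#[N+:8][S-:7].FC(F)(F)[C:6]#[CH:3]>>Fc1ccccc1-[c:9]1[n:8][s:7][cH:3][c:6]1C(F)(F)F`

`FC(F)[C:9]#[N+:8][S-:7].FC(F)(F)[C:6]#[CH:3]>>FC(F)[c:9]1[n:8][s:7][cH:3][c:6]1C(F)(F)F`

One class holds both reactions shown: taken from left to right as drawn, either one is a 1,3-dipolar cycloaddition of a nitrile sulfide to an alkyne.

Both reactions use one and the same alkyne, `[CH:3]#[C:6]C(F)(F)F`, whose triple bond runs from C6, which carries the trifluoromethyl group, to C3, which carries a hydrogen. Its partner on the left-hand side is a nitrile sulfide: the 2-fluorophenyl member has `Fc1ccccc1[C:9]#[N+:8][S-:7]`, the difluoromethyl member `FC(F)[C:9]#[N+:8][S-:7]`. In each, C9 is triple-bonded to N8, and N8 is bonded to S7, with a formal plus charge on N8 and a formal minus charge on S7. The right-hand side is a single molecule in each member: `Fc1ccccc1-[c:9]1[n:8][s:7][cH:3][c:6]1C(F)(F)F` for the 2-fluorophenyl member and `FC(F)[c:9]1[n:8][s:7][cH:3][c:6]1C(F)(F)F` for the difluoromethyl member. Its ring has five atoms and carries no formal charges. Two bonds are new on that side: C9-C6 forms, and S7-C3 forms. The ring closes through them, running C9, N8, S7, C3, C6. No bond breaks as drawn, yet the triple bonds C9-N8 and C6-C3 are gone: each pair of atoms stays joined by a ring bond. The one group changed from member to member is the group on C9: 2-fluorophenyl in one, difluoromethyl in the other. On both sides it sits directly on C9, an atom whose bonds change. On the left C9 is the end of the nitrile sulfide; on the right it is the ring carbon between N8 and C6. The fluorine of the 2-fluorophenyl group stands on the benzene carbon next to the one bonded to C9.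

The four reaction energies are electronic energies, computed at B3LYP-D3(BJ)/def2-SVP; lower means further towards the negative; at 1.0 kcal/mol or less apart, two reaction energies are too close to call; the four numbers rest on the structures optimised in the gas phase; either member's reaction energy is a difference between the separate, relaxed molecules of the two sides: right-hand side less left-hand side. The 2-fluorophenyl member's reaction energy in the gas phase amounts to -84.1 kcal/mol, the difluoromethyl member's to -93.6 kcal/mol, so that the difluoromethyl member lies 9.5 kcal/mol lower. For the reaction energy in a conductor-like polarizable continuum model of acetonitrile the calculation returns -81.5 kcal/mol for the 2-fluorophenyl member and -91.9 kcal/mol for the difluoromethyl member; the difluoromethyl member's reaction energy is the lower of the two, by 10.4 kcal/mol. Subtracting the 2-fluorophenyl member's reaction energy from the difluoromethyl member's gives the energy of a formal exchange: the difluoromethyl member's reaction forwards, the 2-fluorophenyl member's backwards. From the gas phase to the conductor-like model of acetonitrile, +2.6 kcal/mol is the shift of the 2-fluorophenyl member's reaction energy and +1.7 kcal/mol that of the difluoromethyl member's; with its sign, the difference is -9.5 kcal/mol before and -10.4 kcal/mol after the change, 0.9 kcal/mol apart. For this class the count runs over 363 pairs, which draw on 281 reactions: the median shift of a reaction energy is 3.5 kcal/mol in size, the median change of a difference 0.4 kcal/mol; eight in ten differences change by 1.0 kcal/mol or less; a lower member can be named in the gas phase in 186 pairs: in the conductor-like model of acetonitrile the same member is lower in 168, the other in 6, and the call is too close in 12; this pair was itself counted. For one more pair from the class, the difference in the conductor-like model of acetonitrile can be put equal to the one in the gas phase, a rule that is off by 1.0 kcal/mol or less eight times out of ten; of the 186 ranked pairs the ranking survives in 168; for a single reaction energy the median shift is 3.5 kcal/mol, two times the difference's 0.4 kcal/mol or more; the counts compare one setting with the other and give no verdict on the continuum model. In this pair the difference changes by 0.9 kcal/mol, within the rule's 1.0 kcal/mol; the ranking is the same both times: the difluoromethyl member lies lower in the gas phase and in the conductor-like model of acetonitrile.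

How often such an estimate holds was counted on some computed cases of the class; for further cases it may hold less often.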